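What the forecaster could see was the drawing and the list of bonds that change; no number from the calculation reached it. The drawing is this: `CC(=O)OC[C:10]1=[C:2](C)[C:9](=[O:1])[C:8](=[O:6])[O:7]1>>CC(=O)OC[C:10]([C:2](C)=[C:9]=[O:1])=[O:7].[C-:8]#[O+:6]`. The step drawn here, read from left to right, is a loss of carbon monoxide from a furan-2,3-dione to an alpha-oxoketene.

Read the drawing as you would read any substrate. The ring has five atoms: O7, C8, C9, C2 and C10. C8 carries O6 and sits between O7 and C9, and C9 carries O1. A methyl group stands on C2 and the acetoxymethyl group stands on C10. Two bonds break, O7-C8 and C8-C9, and both of them are at C8, so that carbon leaves with O6 as carbon monoxide. What stays behind is an open chain. In it O7-C10 rises to a double bond, C9-C2 rises to a double bond, and C2-C10 drops to a single bond, while in the departing carbon monoxide C8-O6 rises to a triple bond.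

The forecaster judged C8-C9 to be the weaker bond since it joined two carbonyl carbons. It reasoned that stretching this bond would send electrons toward the new ketene at C9. The forecaster thought that O7-C8 would resist stretching because donation from the lone pairs of O7 gave it some double-bond character. It pictured C8-C9 well stretched at the transition state, while O7-C8 would stay much less stretched. The forecaster reasoned that the departing carbon would have to become a linear carbon monoxide and the ring would have to rearrange heavily, so the transition state should come late. The forecaster expected the opening of the ring and the formation of a stable cumulene to set the height of the barrier.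

Now the calculation, one bond at a time. The ring bond to oxygen shows O7-C8 measuring 1.38 Å at the reactant end of the path and O7-C8 measuring 2.11 Å at the transition state. The forecast of 1.70 Å for O7-C8 was 0.41 Å too short. The other breaking bond shows C8-C9 measuring 1.56 Å at the reactant end of the path and C8-C9 measuring 2.09 Å at the transition state. The forecast of 2.05 Å for C8-C9 was 0.04 Å too short, which counts as a hit. The transition state has a single imaginary frequency of 223i cm-1. That motion involves both bonds: C8-C9 makes up 65% of the stretching of the two breaking bonds in the imaginary mode, and O7-C8 makes up 35% of the stretching of the two breaking bonds in the imaginary mode.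

How far has each bond gone by then? Bond orders answer that, and the charges are IAO charges and the bond orders are of Wiberg's kind, in the IAO basis, at B3LYP-D3(BJ)/def2-SVP. The bond order of C8-C9 at the transition state, 0.35, is larger than that of O7-C8, 0.22. Elsewhere in the ring, the calculation has a bond order of 1.62 for O7-C10 at the transition state, a bond order of 1.43 for C9-C2 and a bond order of 1.19 for C2-C10. The departing carbon has a charge of 0.47 e on C8 at the reactant end of the path and a charge of 0.27 e on C8 at the transition state. O7-C8 has covered 79% of the way to its product bond order, and C8-C9 has covered 60% of the way to its product bond order. The two breaking bonds have made 69% of their change in bond order on average. The blind forecast that the transition state would be late holds: the saddle point is late. The path runs in one stage, and along the path O7-C8 changes before C8-C9.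

That leaves the energy, the number a chemist wants when planning a reaction. Unless something else is named, an energy here is a free energy (harmonic, 1 atm) at ωB97M-V/def2-TZVP on geometries from B3LYP-D3(BJ)/def2-SVP in the gas phase and a barrier is counted from the minimum at the reactant end of the path. For the whole step the calculation has a reaction energy that comes to 5.5 kcal/mol in free energy (harmonic, 1 atm) between the minima at the two ends of the path at ωB97M-V/def2-TZVP//B3LYP-D3(BJ)/def2-SVP in the gas phase. A solvent model is the next thing to try: going from the gas phase to the SMD (solvation model based on density) continuum model of toluene at B3LYP-D3(BJ)/def2-SVP, in electronic energy, raises the barrier, counted from the reactant at its lowest located minimum, by 2.0 kcal/mol. Going from the gas phase to the SMD (solvation model based on density) continuum model of acetonitrile at B3LYP-D3(BJ)/def2-SVP, in electronic energy, raises the barrier, counted from the reactant at its lowest located minimum, by 3.1 kcal/mol. The climb itself comes last. One set of structures, the saddle point and the minima on both sides as optimised at B3LYP-D3(BJ)/def2-SVP, gives a barrier in free energy (harmonic, 1 atm) above the minimum at the reactant end of the path in the gas phase of 26.3 kcal/mol at B3LYP-D3(BJ)/def2-SVP, 25.2 kcal/mol at B3LYP-D3(BJ)/6-31G(d), 25.3 kcal/mol at M06-2X/6-311+G(d,p), 27.3 kcal/mol at ωB97X-D/6-311+G(d,p) and 25.8 kcal/mol at ωB97M-V/def2-TZVP. The blind forecast of 31.0 kcal/mol for the barrier in free energy (harmonic, 1 atm) above the minimum at the reactant end of the path at ωB97M-V/def2-TZVP//B3LYP-D3(BJ)/def2-SVP in the gas phase was 5.2 kcal/mol too high.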